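The step under discussion is `CC/[CH:1]=[N+:4](/C)[O-:3].C1CC1[CH:6]=[CH2:9]>>CC[C@H:1]1[N:4](C)[O:3][CH2:9][C@@H:6]1C1CC1`. In the first molecule, C1 carries an ethyl group and one hydrogen and is double-bonded to N4. N4 bears a methyl group and the formal positive charge, and O3, bonded to N4, bears the formal negative charge. In the second molecule, C6 carries a cyclopropyl group and one hydrogen, and C9 is the methylene end of the double bond. The step drawn here, read from left to right, is a 1,3-dipolar cycloaddition of a nitrone to an alkene. The bonds C1-C6 and O3-C9 form, while C1-N4 and C6-C9 each drop to a single bond. The product has a five-membered ring of three carbons, N4 and O3, with the ethyl group on C1, the methyl group on N4 and the cyclopropyl group on C6.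

The forecaster reasoned that neither partner carried any activation. It reasoned that the barrier would depend mainly on the lost conjugation in the nitrone and on the geometric cost of bringing both termini together. The cyclopropyl group was expected to lower the barrier only a little. The forecaster argued that trading two double bonds for two new single bonds would make the step exothermic in electronic energy.

How high, then, is the barrier? Unless something else is named, an energy here is an electronic energy at ωB97M-V/def2-TZVP on geometries from B3LYP-D3(BJ)/def2-SVP in the gas phase and a barrier is counted from the separated molecules. The endo saddle point carries a 16.6 kcal/mol barrier above the separated molecules, in electronic energy at ωB97M-V/def2-TZVP//B3LYP-D3(BJ)/def2-SVP in the gas phase. The blind forecast of 15.5 kcal/mol for the barrier in electronic energy above the separated molecules at ωB97M-V/def2-TZVP//B3LYP-D3(BJ)/def2-SVP in the gas phase lies 1.1 kcal/mol under the calculated value and counts as a hit.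

The account now moves through the other kinds of energy, keeping the same zero. Zero-point energy brings an 18.0 kcal/mol barrier above the separated molecules, in electronic energy with zero-point energy at ωB97M-V/def2-TZVP//B3LYP-D3(BJ)/def2-SVP in the gas phase. Next comes a 17.3 kcal/mol barrier above the separated molecules, in enthalpy at ωB97M-V/def2-TZVP//B3LYP-D3(BJ)/def2-SVP in the gas phase. Free energy then gives a 30.9 kcal/mol barrier above the separated molecules, in free energy (harmonic, 1 atm) at ωB97M-V/def2-TZVP//B3LYP-D3(BJ)/def2-SVP in the gas phase. The treatment of low modes yields a 31.5 kcal/mol barrier above the separated molecules, in free energy (low modes after Grimme, 1 atm) at ωB97M-V/def2-TZVP//B3LYP-D3(BJ)/def2-SVP in the gas phase. The standard state of a free energy for dissolved species is unit molar concentration of each species. On that footing the saddle point stands at a 29.0 kcal/mol barrier above the separated molecules, in free energy (harmonic, 1 M) at ωB97M-V/def2-TZVP//B3LYP-D3(BJ)/def2-SVP in the gas phase. With the low modes treated as before comes a 29.6 kcal/mol barrier above the separated molecules, in free energy (low modes after Grimme, 1 M) at ωB97M-V/def2-TZVP//B3LYP-D3(BJ)/def2-SVP in the gas phase.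

The separated molecules are one starting point, and the complex that the two partners form is another. Counted from that complex, the saddle point has a 20.7 kcal/mol barrier above the complex of the two partners, in electronic energy at ωB97M-V/def2-TZVP//B3LYP-D3(BJ)/def2-SVP in the gas phase. Its free-energy counterpart is a 24.3 kcal/mol barrier above the complex of the two partners, in free energy (harmonic, 1 M) at ωB97M-V/def2-TZVP//B3LYP-D3(BJ)/def2-SVP in the gas phase. One further comparison concerns the gap between these two zeros. Counted from the complex of the two partners the barrier in electronic energy at B3LYP-D3(BJ)/def2-SVP in the gas phase is 5.6 kcal/mol higher than counted from the separated molecules. The depth of the complex is no sharp number here: in a double-zeta basis close partners borrow each other's basis functions, and that lowers both the complex and the transition state by a few kcal/mol against the separated molecules.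

Where the step leads remains to be said. On the overall step, the blind forecast of -28.0 kcal/mol for the reaction energy in electronic energy between the separate, relaxed molecules of the two sides at ωB97M-V/def2-TZVP//B3LYP-D3(BJ)/def2-SVP in the gas phase lies 2.6 kcal/mol over the calculated value. The calculation reaches a reaction energy that comes to -30.6 kcal/mol between the separate, relaxed molecules of the two sides, in electronic energy at ωB97M-V/def2-TZVP//B3LYP-D3(BJ)/def2-SVP in the gas phase. The path ends with a reaction energy that comes to -26.5 kcal/mol between the minima at the two ends of the path, in electronic energy at ωB97M-V/def2-TZVP//B3LYP-D3(BJ)/def2-SVP in the gas phase. The last figure is a reaction energy that comes to -21.0 kcal/mol between the minima at the two ends of the path, in electronic energy at B3LYP-D3(BJ)/def2-SVP in the gas phase.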